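`CO[C:10]1=[CH:9][C@@H:2]2[C:7](=O)[O:6][C@H:1]1[C:4](C)=[C:3]2OC>>CO[c:10]1[cH:9][cH:2][c:3](OC)[c:4](C)[cH:1]1.O=[C:7]=[O:6]`

`CO[C:10]1=[CH:9][C@H:2]2[C:7](=O)[O:6][C@@H:1]1[C:4](C)=[C:3]2Br>>CO[c:10]1[cH:9][cH:2][c:3](Br)[c:4](C)[cH:1]1.O=[C:7]=[O:6]`

The two reactions drawn here belong to one class: read from left to right, each is a retro-Diels-Alder loss of carbon dioxide from the bicyclic adduct of a 2-pyrone and an alkyne.

The methoxy member and the bromo member differ in one group: C3 carries a methoxy group in the methoxy member and a bromine atom in the bromo member. In both reactants, C10 carries a methoxy group and C4 a methyl group. Each reactant is a bicycle whose bridgeheads, C1 and C2, each bear one hydrogen. Three bridges of two atoms link them: C9-C10 and C3-C4, both drawn as carbon-carbon double bonds, and the lactone bridge, in which O6 is attached to C1 and the carbonyl carbon C7 to C2. In both reactions, C2-C7 and C1-O6 break, and no bond forms between atoms that were previously unconnected. O6-C7 rises to a double bond, and the lactone bridge leaves as carbon dioxide. C3 keeps all its bonded neighbours and stands next to C2, a bridgehead that loses a bond. The carbocycle C1, C2, C3, C4, C9, C10 remains as the benzene ring of the second product. On this ring, the group on C3 stands opposite the methoxy group on C10 and beside the methyl group on C4.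

One set of geometries, from the gas phase, serves both media; two barriers that lie 1.0 kcal/mol or less apart count as too close to call; for either member a barrier is the height above the reactant at its lowest located minimum; all barriers here are electronic energies from one level, B3LYP-D3(BJ)/def2-SVP.

In the gas phase, the methoxy member has a barrier of 12.6 kcal/mol and the bromo member one of 17.9 kcal/mol; the gap is 5.3 kcal/mol, and the lower barrier is the methoxy member's.

The methoxy member's barrier stands at 11.7 kcal/mol and the bromo member's at 17.1 kcal/mol in a conductor-like polarizable continuum model of toluene; between the two lies a gap of 5.4 kcal/mol, the methoxy member being the lower.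

Between the gas phase and the conductor-like model of toluene the two barriers move by -0.9 kcal/mol (the methoxy member) and -0.8 kcal/mol (the bromo member): the gap (the bromo member's barrier less the methoxy member's) goes from +5.3 kcal/mol to +5.4 kcal/mol and so moves by 0.1 kcal/mol.

With 329 pairs of 247 reactions of this class counted, a barrier's move has a median size of 0.5 kcal/mol, a gap's move one of 0.2 kcal/mol, and eight of ten gaps move by no more than 0.4 kcal/mol; where the gap is called in the gas phase, in 129 pairs, the order holds in the conductor-like model of toluene in 115, turns in none and is too close to call in 14; this pair is one of those counted.

When a further pair of the class is taken up, take the gap in the gas phase as the estimate of the gap in the conductor-like model of toluene, usually to within 0.4 kcal/mol; a single barrier is another matter: its median move, 0.5 kcal/mol, is at least twice the gap's, 0.2 kcal/mol; none of these numbers says how accurate the continuum model is.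

Here the gap moves by 0.1 kcal/mol, which is within the allowance of 0.4 kcal/mol; and the order stands: the lower barrier is the methoxy member's in the gas phase and in the conductor-like model of toluene.

How often such an estimate holds was counted on some computed cases of the class; for further cases it may hold less often.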